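The ring of atoms in which the bonds change comes out of `Br[C:1]#[N+:6][O-:7].C/[CH:9]=[N:3]/C>>C[C@@H:9]1[O:7][N:6]=[C:1](Br)[N:3]1C`: at the saddle point the reacting atoms form a ring of five, with C1, N6 and O7 from one molecule and C9 and N3 from the other. As drawn, from left to right, this step is a 1,3-dipolar cycloaddition of a nitrile oxide to an imine.

Partner by partner, then. The nitrile oxide `[O-:7][N+:6]#[C:1]Br` has four heavy atoms in a row. C1 carries the bromine and no hydrogen, and a triple bond joins it to N6. N6 carries the formal plus charge. O7 hangs on N6 by a single bond, carries the formal minus charge and has nothing else attached. The imine `C/[CH:9]=[N:3]/C` has its double bond between C9 and N3. C9 carries a methyl group and one hydrogen; N3 carries a methyl group and no hydrogen. This molecule has no formal charges.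

Now pair up the atoms, as drawn: the carbon with the bromine goes to the imine nitrogen, and the terminal oxygen goes to the imine carbon. C1-N3 forms, a new carbon-nitrogen bond. O7-C9 forms, a new carbon-oxygen bond. Those are the two bonds that form, and nothing breaks in the drawing. C1-N6 drops from a triple to a double bond. N3-C9 drops to a single bond. O7-N6 is drawn as a single bond on both sides. The formal charges on N6 and O7 are gone from the drawn product.

What is new in `C[C@@H:9]1[O:7][N:6]=[C:1](Br)[N:3]1C` is a five-membered ring of C9, O7, N6, C1 and N3, whose one double bond is C1-N6. C1 still has its bromine, and C9 now bears four different neighbours, which makes it a stereocentre, drawn as a single configuration.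

In this class two molecules meet at the saddle point; level, geometries and harmonic frequencies: B3LYP-D3(BJ)/def2-SVP; ideal gases, 298.15 K, 1 atm each; barriers count from the separated molecules. Added here are the changes in zero-point energy and thermal enthalpy and the entropy term, which is minus the temperature times the change in entropy. 4.6 kcal/mol in electronic energy, 16.3 kcal/mol in free energy: a correction of +11.7 kcal/mol. Two molecules become one unit at the saddle point, so free motion turns into vibration: the entropy term alone comes to +11.8 kcal/mol. Over 57 counted reactions of the class: a median of +13.4 kcal/mol, +11.7 kcal/mol to +14.5 kcal/mol for four in five; here it lies at the lower end of that range. What to try on a further reaction of the class: add 13.4 kcal/mol, allow a margin of 1.7 kcal/mol; at least four cases in five stayed inside that. Here: 18.0 kcal/mol by the sum, 16.3 kcal/mol by the calculation: 1.7 kcal/mol apart, inside the margin.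

How often such an estimate holds was counted on some computed cases of the class; for further cases it may hold less often.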